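Let us start with the bonds that have to be made and broken, and you read them off the labelled atoms of this reaction: `N#Cc1ccc([C:8]([CH:3]=[CH2:2])=[N+:6]=[N-:4])cc1>>N#Cc1ccc([C:8]2=[CH:3][CH2:2][N:4]=[N:6]2)cc1`. As drawn, from left to right, this step is a 1,5-electrocyclisation of a vinyldiazo compound to a 3H-pyrazole.

Which bond has to be made? C2-N4 forms: the end carbon of the vinyl group bonds to the end nitrogen of the diazo group. And which bond has to be broken? As drawn, none breaks outright. Every atom of the reactant stays in the product, and every hydrogen stays where it is: C2 carries two hydrogens on both sides of the arrow, and C3 carries one on both sides. What happens in the carbon chain, then? C2-C3 drops to a single bond, and C3-C8 rises to a double bond, while the adjoining C8-N6 drops to a single bond.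

What do you start from? The reactant is an open chain of five atoms, running C2, C3, C8, N6, N4. C2 is a methylene end, doubly bonded to C3. C8 is doubly bonded to N6 and carries the aryl group, a benzene ring with a cyano group para to C8. N6 bears a formal positive charge, and N4, the end of the chain, bears a formal negative charge and has no substituent.

What is new in the product? A five-membered ring of C8, C3, C2, N4 and N6, with both formal charges gone. C2 is now a ring methylene bonded to C3 and N4, C3 keeps its one hydrogen, and C8 keeps the aryl group and is bonded to N6.

Both barriers are electronic energies in the gas phase, counted from the reactant at its lowest located minimum, on geometries from B3LYP-D3(BJ)/def2-SVP. +0.8 kcal/mol: by so much this step's barrier moves from B3LYP-D3(BJ)/def2-SVP, 24.1 kcal/mol, to ωB97M-V/def2-TZVP, 24.9 kcal/mol. That move has a median of +0.5 kcal/mol in its class (54 steps computed alike) and runs from -0.5 kcal/mol to +1.0 kcal/mol in eight of ten: this step lies inside that span. Between B3LYP-D3(BJ)/def2-SVP and ωB97M-V/def2-TZVP the class's median move is small, +0.5 kcal/mol: on a next step of this class computed alike it is the allowance that counts: 1.0 kcal/mol around the barrier at B3LYP-D3(BJ)/def2-SVP with the median added, as in eight of ten or more of these steps. This step's own sum, 24.6 kcal/mol, misses its barrier at ωB97M-V/def2-TZVP by 0.3 kcal/mol: within the allowance; without the median added the miss is 0.8 kcal/mol; this step is itself among the 54 steps counted.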